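`[CH2:5]=[N+:1]=[N-:3].C/[CH:7]=[CH:2]/C>>C[C@H:7]1[CH2:5][N:1]=[N:3][C@@H:2]1C`

`[CH2:5]=[N+:1]=[N-:3].C[Si](C)(C)/[CH:7]=[CH:2]/C>>C[Si](C)(C)[C@@H:7]1[CH2:5][N:1]=[N:3][C@H:2]1C`

One class holds both reactions shown: taken from left to right as drawn, either one is a 1,3-dipolar cycloaddition of a diazo compound to an alkene.

The methyl member and the trimethylsilyl member have one left-hand molecule in common, diazomethane, `[CH2:5]=[N+:1]=[N-:3]`: a chain of three atoms in which the methylene carbon C5 is bonded to N1 and N1 to the terminal N3, with a formal positive charge on N1 and a formal negative charge on N3. Beside it stands an alkene with the double bond C7-C2 and a methyl group on C2. In the methyl member this alkene is `C/[CH:7]=[CH:2]/C`, in the trimethylsilyl member `C[Si](C)(C)/[CH:7]=[CH:2]/C`. Each right-hand side is one neutral molecule with a five-membered ring, which runs C7, C5, N1, N3, C2 and back to C7. In both members, two bonds stand on the right-hand side that are absent on the left: C5-C7 and N3-C2. C5-N1 drops to a single bond, and C7-C2 drops to a single bond; no pair of bonded atoms is parted outright. The one group that changes sits on C7: a methyl group in the methyl member, a trimethylsilyl group, bonded through its silicon atom, in the trimethylsilyl member. On the left-hand side C7 is an alkene carbon, on the right-hand side a ring carbon bonded to C5 and C2; on both sides the group stands directly on an atom whose bonds change.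

Both reaction energies are defined alike: the difference between the separate, relaxed molecules of the two sides, with the left-hand side subtracted; the same structures, those optimised in the gas phase, are used in both media; only the medium changes; the reaction energies stay electronic and at B3LYP-D3(BJ)/def2-SVP; lower means further towards the negative; at 1.0 kcal/mol or less apart, two reaction energies are too close to call.

In the gas phase, -33.0 kcal/mol is computed as the reaction energy of the methyl member, -34.2 kcal/mol as that of the trimethylsilyl member; the trimethylsilyl member's reaction energy is the lower of the two, by 1.2 kcal/mol.

Taken in a conductor-like polarizable continuum model of toluene, the reaction energy is -34.2 kcal/mol in the methyl member's case and -35.5 kcal/mol in the trimethylsilyl member's; the two differ by 1.3 kcal/mol, with the trimethylsilyl member the lower.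

Run the trimethylsilyl member's reaction forwards and the methyl member's backwards, on paper: the energy of that exchange is the trimethylsilyl member's reaction energy less the methyl member's.

The shifts from the gas phase to the conductor-like model of toluene are -1.2 kcal/mol (the methyl member) and -1.3 kcal/mol (the trimethylsilyl member); the difference was -1.2 kcal/mol and becomes -1.3 kcal/mol: a change of 0.1 kcal/mol.

For 132 pairs from 150 reactions of the class, this change of medium shifts a reaction energy by 0.9 kcal/mol and the difference within a pair by 0.3 kcal/mol, median sizes; in eight pairs out of ten the difference changes by at most 0.7 kcal/mol; a lower member is named in the gas phase in 92 pairs; in the conductor-like model of toluene that member stays lower in 88, gives way in none, and the call is too close in 4; this pair was itself counted.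

For one more pair from the class, the difference in the gas phase is kept as the estimate in the conductor-like model of toluene, with 0.7 kcal/mol either way covering eight cases out of ten; the lower member stays the lower in 88 of 92 pairs that can be ranked; for a single reaction energy the median shift is 0.9 kcal/mol, two times the difference's 0.3 kcal/mol or more; whether the continuum model is right in itself, these counts do not say.

In this pair the difference changes by 0.1 kcal/mol, within the rule's 0.7 kcal/mol; in the gas phase as in the conductor-like model of toluene, the lower reaction energy belongs to the trimethylsilyl member.

How often such an estimate holds was counted on some computed cases of the class; for further cases it may hold less often.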